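Student: Given only the drawn structures of `C=[C:8](C[O:9][C:1](=O)O)[O:4]O>>C=[C:8]1C[O:9]1.O=[C:1](O)[O:4]O`, how high would somebody put the barrier, and what does the calculation say to that?

Tutor: The forecaster's first thought was that four reacting atoms in so tight a ring should overlap poorly. It reasoned further that a displacement at a vinylic carbon should be resisted. The forecaster also argued that the small ring with its exocyclic double bond would make the products costly. Against this it thought that the carbonate carbon could accept the incoming oxygen in the manner of an addition, and that the neighbouring double bond might steady the vinylic carbon as its oxygen leaves. Weighing these, the forecaster concluded that the barrier should be high for an exchange of this kind. The forecaster inferred that the transition state should be late, since it expected the products to lie above the reactant. For the bond from the vinylic carbon to the hydroperoxy oxygen it expected a long, largely broken contact. For the new bond at the carbonate carbon it expected a short distance, since it thought that acyl transfer should keep both oxygens close to that carbon.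

Before the numbers, let us read the structures ourselves. The reactant `C=[C:8](C[O:9][C:1](=O)O)[O:4]O` carries the hydroperoxy group on C8 through O4, and a methylene group joins C8 to O9, which is bonded to the carbonate carbon C1. In the products `C=[C:8]1C[O:9]1` and `O=[C:1](O)[O:4]O`, O9 sits in a three-membered ring with C8 and the methylene carbon, and O4 is attached to C1. So C1-O4 forms and C8-O9 forms, while C1-O9 breaks and C8-O4 breaks. The four labelled atoms make up the ring of four atoms at the transition state.

The RGD1 data set gives the saddle point and the energies: electronic energies at B3LYP-D3/TZVP in the gas phase, each side as the set optimised it, each molecule on its own. Ours, on the set's geometries, are the bond orders (Wiberg, IAO basis) and the IAO charges, at B3LYP-D3(BJ)/def2-SVP. The set assigned the saddle point to this reaction with a trained classifier, and it reports no path followed from it at a DFT level.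

Take the new bond at the carbonate carbon to begin with. The optimised saddle point has a C1-O4 distance of 1.48 Å at the transition state, and the forecast of 1.60 Å for C1-O4 was 0.12 Å too long, which counts as a hit. Its bond order tells how much of a bond that is: we find C1-O4 with a bond order of 0.80, and C1-O4 has made 76% of its change in bond order.

Now the bond that the vinylic carbon gives up. Here the geometry shows a C8-O4 distance of 2.35 Å. On this length, the forecast of 2.10 Å for C8-O4 was 0.25 Å too short. The electron count between the two atoms goes with it: there is C8-O4 with a bond order of 0.16, and C8-O4 has made 84% of its change in bond order.

The other two bonds were given no forecast length, but they belong to the same four-membered ring. For them, C8-O9 at the transition state, 2.08 Å, is longer than C1-O9, 1.79 Å. On how far each has come: C1-O9 has made 58% of its change in bond order at the transition state, and C8-O9 has made 31% of its change in bond order. Comparing the two bonds at C8, at the transition state, C8-O9 is less advanced than C8-O4. Comparing the two at C1, at the transition state, C1-O4 is further along than C1-O9.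

That brings us to the look of the saddle point as a whole. On average the four forming and breaking bonds stand at 62% of their change in bond order at the transition state, with a synchronicity of 0.81 at the transition state. The blind forecast that the transition state would be late holds: the transition state is late.

Finally the energies, which is what you asked about. For the two sides, the data set has a reaction energy of 44.1 kcal/mol. For the back reaction there is a reverse barrier of 54.4 kcal/mol above the separate products. In the forward direction the climb comes out as a barrier of 98.5 kcal/mol above the reactant, and the blind forecast of 78.0 kcal/mol for the barrier was 20.5 kcal/mol too low.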